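Start with what sits on the reacting atoms. In `C[C:9](=[O:2])/[CH:5]=[CH:8]/C(F)(F)F` the trifluoromethyl group stands on C8, C5 carries only a hydrogen, and C9 bears a methyl group and the carbonyl oxygen O2. In `C[C:7](c1ccco1)=[CH2:3]` C7 carries a methyl group and a furan ring, while C3 is a bare methylene end. The step as drawn is `C[C:9](=[O:2])/[CH:5]=[CH:8]/C(F)(F)F.C[C:7](c1ccco1)=[CH2:3]>>C[C:9]1=[CH:5][C@@H:8](C(F)(F)F)[C@@:7](C)(c2ccco2)[CH2:3][O:2]1`.

As drawn, from left to right, this step is a hetero-Diels-Alder reaction of a heterodiene with an alkene.

Two bonds form, C8-C7 and O2-C3. C5-C9 rises to a double bond. C8-C5 drops to a single bond, C9-O2 drops to a single bond, and C7-C3 drops to a single bond. The drawn product has a six-membered ring with one oxygen in it.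

The forecaster reasoned that the trifluoromethyl group should pull density out of the enone part and that the furan and methyl groups should push density into the alkene. It argued that C3 should be the more nucleophilic alkene carbon, which would make the joining of C8 to C7 a mismatch. From the structures one would expect the carbon-carbon bond to be the hard one, with C7 going quaternary right next to the carbon that bears the trifluoromethyl group. The forecaster reasoned that the furan ring should help carry a partial charge, and that C8-C7 should run clearly ahead of O2-C3. The forecaster expected a moderately high barrier because of the price of building that quaternary centre. The forecaster reasoned that the transition state should be central, neither very early nor very late. The forecaster expected no intermediate and pictured one stage running smoothly into the new ring.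

Now for the calculation. The level is B3LYP-D3(BJ)/def2-SVP in the gas phase, the energies are given in electronic energy and a barrier is counted from the complex of the two partners, unless something else is named. Bond orders are Wiberg bond orders in the IAO basis.

Where does the transition state come? The transition state comes at 50% of the stretch of the path in which the bonds change. The bonds to read there are C8-C7 and O2-C3. 50% into the stretch of the path in which the bonds change, the electronic energy at B3LYP-D3(BJ)/def2-SVP in the gas phase stands at 31.3 kcal/mol above the complex of the two partners; C8-C7 is 2.27 Å long (bond order 0.35), O2-C3 is 1.90 Å long (0.47).

On the barrier, the calculation gives a 37.6 kcal/mol barrier in electronic energy above the complex of the two partners at ωB97M-V/def2-TZVP//B3LYP-D3(BJ)/def2-SVP in the gas phase. The path itself shows a 31.3 kcal/mol barrier in electronic energy above the complex of the two partners at B3LYP-D3(BJ)/def2-SVP in the gas phase. The blind forecast of 22.0 kcal/mol for the barrier in electronic energy above the complex of the two partners at B3LYP-D3(BJ)/def2-SVP in the gas phase proved 9.3 kcal/mol too low.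

As to where the transition state sits, the blind forecast that the transition state would be central holds: at the transition state the two forming bonds stand, on average, at 43% of their change in bond order; under 40% counts as early and over 60% as late, so it is central; the per cent of the stretch measures something else, the place on the way. On the sequence of the two forming bonds, the blind forecast that C8-C7 would change before O2-C3 along the path has the numbers leaning against it: they put O2-C3 ahead, though not by enough on every measure for a firm call. The forecast that the path would run in one stage holds: the path runs in one stage.

The bonds to read again are C8-C7 and O2-C3. 100% into the stretch of the path in which the bonds change, the electronic energy at B3LYP-D3(BJ)/def2-SVP in the gas phase stands at 0.6 kcal/mol above the complex of the two partners; C8-C7 is 1.72 Å long (bond order 0.87), O2-C3 is 1.45 Å long (0.93). At 100% of that stretch the path is not yet at its end: the energy there lies 16.4 kcal/mol above the minimum at the product end of the path. The step shows a -15.8 kcal/mol reaction energy in electronic energy between the minima at the two ends of the path at B3LYP-D3(BJ)/def2-SVP in the gas phase.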